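Look at what sits on the reacting atoms in `[CH:3]#[N+:6][NH-:1].C[C:2]#[C:4]c1ccc(Cl)cc1>>C[c:2]1[cH:3][n:6][nH:1][c:4]1-c1ccc(Cl)cc1`. On the left, C3 carries one hydrogen and N1 carries one hydrogen along with the formal negative charge, and N6, with the formal positive charge, stands between them. On the alkyne, C2 bears a methyl group, while C4 bears a benzene ring with a chlorine at the far para position. The step drawn here, read from left to right, is a 1,3-dipolar cycloaddition of a nitrile imine to an alkyne. Which bonds must form? C3-C2 and N1-C4 are the two new bonds, and the reacting atoms make a ring of five atoms at the transition state.

What would you predict from these structures alone? The forecaster reasoned that a high-energy, poorly stabilized dipole should face a low barrier. The forecaster argued that the reaction energy should be strongly negative because two triple bonds would be traded for an aromatic ring and the unstable dipole would be consumed.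

You need one convention before any number: energies are given in electronic energy at ωB97M-V/def2-TZVP//B3LYP-D3(BJ)/def2-SVP in the gas phase and a barrier is counted from the separated molecules, unless something else is named. How high is the saddle point, then? The calculation gives an 11.2 kcal/mol barrier in electronic energy above the separated molecules at ωB97M-V/def2-TZVP//B3LYP-D3(BJ)/def2-SVP in the gas phase. As to that barrier, the blind forecast of 10.0 kcal/mol for the barrier in electronic energy above the separated molecules at ωB97M-V/def2-TZVP//B3LYP-D3(BJ)/def2-SVP in the gas phase was 1.2 kcal/mol too low, which counts as a hit.

Now move the zero. The two partners can form a complex, and that minimum makes a starting point of its own. Counted from there, the same saddle point has a 15.2 kcal/mol barrier in electronic energy above the complex of the two partners at ωB97M-V/def2-TZVP//B3LYP-D3(BJ)/def2-SVP in the gas phase. How far apart do the two zeros lie on the level of the geometries? Counted from the complex of the two partners the barrier in electronic energy at B3LYP-D3(BJ)/def2-SVP in the gas phase is 6.3 kcal/mol higher than counted from the separated molecules. The depth of the complex is no sharp number here: in a double-zeta basis close partners borrow each other's basis functions, and that lowers both the complex and the transition state by a few kcal/mol against the separated molecules.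

Next, keep the structures and change the method. On the geometries optimised at B3LYP-D3(BJ)/def2-SVP, the saddle point's and those of the minima on both sides, the barrier in electronic energy above the separated molecules in the gas phase comes to 8.0 kcal/mol at B3LYP-D3(BJ)/def2-SVP, 12.7 kcal/mol at M06-2X/def2-TZVP, 7.6 kcal/mol at PBE0-D3(BJ)/def2-SVP, 9.5 kcal/mol at PBE0-D3(BJ)/def2-TZVP and 11.2 kcal/mol at ωB97M-V/def2-TZVP. Now set the other levels, one at a time, against the level of the geometries. To begin with, from B3LYP-D3(BJ)/def2-SVP to PBE0-D3(BJ)/def2-SVP//B3LYP-D3(BJ)/def2-SVP the barrier, counted from the separated molecules, moves by 0.4 kcal/mol: the two values count as about the same; both barriers are in electronic energy in the gas phase. Next, from B3LYP-D3(BJ)/def2-SVP to PBE0-D3(BJ)/def2-TZVP//B3LYP-D3(BJ)/def2-SVP the barrier, counted from the separated molecules, rises by 1.5 kcal/mol; both barriers are in electronic energy in the gas phase. Finally, from B3LYP-D3(BJ)/def2-SVP to M06-2X/def2-TZVP//B3LYP-D3(BJ)/def2-SVP the barrier, counted from the separated molecules, rises by 4.7 kcal/mol; both barriers are in electronic energy in the gas phase.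

Where does the step lead? The path ends with a reaction energy that comes to -99.7 kcal/mol in electronic energy between the minima at the two ends of the path at B3LYP-D3(BJ)/def2-SVP in the gas phase. The rescored path shows a reaction energy that comes to -103.6 kcal/mol in electronic energy between the minima at the two ends of the path at ωB97M-V/def2-TZVP//B3LYP-D3(BJ)/def2-SVP in the gas phase. The two sides show a reaction energy that comes to -107.6 kcal/mol in electronic energy between the separate, relaxed molecules of the two sides at ωB97M-V/def2-TZVP//B3LYP-D3(BJ)/def2-SVP in the gas phase. The blind forecast of -84.0 kcal/mol for the reaction energy in electronic energy between the separate, relaxed molecules of the two sides at ωB97M-V/def2-TZVP//B3LYP-D3(BJ)/def2-SVP in the gas phase was 23.6 kcal/mol too high.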